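Bonds to make and break, read off `O=[N+]([O-])/[CH:3]=[CH:1]/[CH2:4][SiH3:6]>>O=[N+]([O-])[C@H:3]([CH:1]=[CH2:4])[SiH3:6]`: Si6-C3 has to form and Si6-C4 has to break. As drawn, from left to right, this step is a 1,3-silyl shift of an allylsilane.

Start with the left side, `O=[N+]([O-])/[CH:3]=[CH:1]/[CH2:4][SiH3:6]`. It is a neutral open chain of three carbons, C3, C1 and C4, with no ring anywhere. C3 is the nitro end: it carries the nitro group, drawn with a positive nitrogen and one negative oxygen, plus one hydrogen, and it is double-bonded to C1. C1 carries one hydrogen and links the double bond to C4. The double bond is drawn with the nitro group and C4 on opposite sides. C4 is a methylene carbon with two hydrogens, and its remaining bond goes to Si6. Si6 carries three hydrogens, and they stay on it on both sides of the arrow.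

So the silyl group changes place: it leaves C4 and ends up on C3, the other end of the three-carbon chain. In the same step, C1-C3 drops to a single bond and C4-C1 rises to a double bond. The nitro group stays on C3, and its nitrogen and oxygens carry no labels. Both sides hold the same atoms.

The right side is `[CH2:4]=[CH:1][C@H:3]([SiH3:6])[N+](=O)[O-]`. New in it are the Si6-C3 bond and the terminal C4-C1 double bond. C3 now bears the nitro group, the silyl group, one hydrogen and C1, four different groups drawn with one defined configuration, and C4 is now a terminal methylene.

Both barriers are electronic energies in the gas phase, counted from the reactant at its lowest located minimum, on geometries from B3LYP-D3(BJ)/def2-SVP. -1.0 kcal/mol: by so much this step's barrier moves from B3LYP-D3(BJ)/def2-SVP, 44.5 kcal/mol, to ωB97M-V/def2-TZVP, 43.5 kcal/mol. Of its class 138 steps are computed alike: for them that move has a median of -1.5 kcal/mol, and eight of ten lie between -2.7 kcal/mol and 0.0 kcal/mol: this step lies inside that span. A next step of this class computed alike: its barrier at B3LYP-D3(BJ)/def2-SVP plus the class's median, give or take 1.5 kcal/mol, is what to expect at ωB97M-V/def2-TZVP: it held in eight of ten or more of these steps. On this step itself 44.5 kcal/mol with the median added gives 43.0 kcal/mol, 0.5 kcal/mol from the 43.5 kcal/mol at ωB97M-V/def2-TZVP: within that allowance; with nothing added the two barriers lie 1.0 kcal/mol apart; this step is itself among the 138 steps counted.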